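What becomes of the barrier of this azide step between two kinds of calculation on one set of geometries?

Begin with the drawing: `CC(C)(C)[C:5](=[CH2:2])[CH2:6][N:7]=[N+:4]=[N-:8]>>CC(C)(C)[C:5]([CH2:2][N:8]=[N+:4]=[N-:7])=[CH2:6]`. C5 bears a tert-butyl group and is the central carbon of the allyl unit C2, C5, C6. C2 is an unsubstituted methylene end, joined to C5 by a double bond, and C6 is a methylene carrying the azide group through N7. The azide chain runs N7, N4, N8, with the positive formal charge on N4 and the negative one on the terminal N8.

As drawn, from left to right, this step is a [3,3]-sigmatropic shift of an allylic azide (Winstein rearrangement). The molecules on the two sides of this step are the same, though atoms have changed places: the step is degenerate.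

Now take the bonds one at a time. N7-C6 breaks, and the new bond N8-C2 forms at the far end of the allyl unit. Between the carbons, C5-C2 drops to a single bond and C6-C5 rises to a double bond. In the product, C2 is a methylene bearing the azide group through N8, C6 is the unsubstituted methylene end, and the negative formal charge stands on the terminal N7.

Barriers from the reactant at its lowest located minimum, in electronic energy, in the gas phase, on geometries optimised at B3LYP-D3(BJ)/def2-SVP. From B3LYP-D3(BJ)/def2-SVP to B3LYP-D3(BJ)/def2-TZVP this step's barrier goes from 24.8 kcal/mol to 22.7 kcal/mol: by -2.1 kcal/mol. In its class 141 steps are computed alike, median move -2.2 kcal/mol; eight of ten moves range from -2.7 kcal/mol to -1.6 kcal/mol: this step lies inside that span. The B3LYP-D3(BJ)/def2-TZVP barrier of a next step computed alike is estimated from its B3LYP-D3(BJ)/def2-SVP barrier by adding the class's median, and 0.6 kcal/mol is the allowance: in eight of ten cases or more a counted step stayed within the allowance. If nothing is added, this step's barrier at B3LYP-D3(BJ)/def2-SVP is 2.1 kcal/mol off the one at B3LYP-D3(BJ)/def2-TZVP; after the median is added the sum, 22.6 kcal/mol, stands 0.1 kcal/mol away, within the allowance. The 141 steps counted include this step.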